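`COC(=O)[c:3]1o[cH:4][cH:5][cH:7]1.Clc1ccccc1[CH:8]=[O:9]`

The ring of six atoms in which the bonds change runs C3, C7, C5, C4, O9, C8, and we can read it straight off the reaction: `COC(=O)[c:3]1o[cH:4][cH:5][cH:7]1.Clc1ccccc1[CH:8]=[O:9]>>COC(=O)[C@:3]12O[C@H:4]([CH:5]=[CH:7]1)[O:9][C@H:8]2c1ccccc1Cl`. As drawn, from left to right, this step is a hetero-Diels-Alder reaction of a diene with a heterodienophile. C3 carries the ester group. C8 and O9 are the carbonyl carbon and oxygen of the aldehyde, and C8 is attached to the chlorinated benzene ring. The ring oxygen links C3 and C4 on both sides of the arrow.

Let us mark up the board. C3-C8 forms, and C4-O9 forms. C7-C5 rises to a double bond, while C3-C7, C5-C4 and C8-O9 each drop to a single bond. The transition state is exo.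

So we have one saddle point, and we ask three things. How high is it? In which kind of energy do we quote that height? From which starting point do we count?

We fix a convention: what follows is electronic energy at ωB97M-V/def2-TZVP on geometries from B3LYP-D3(BJ)/def2-SVP in the gas phase, with each barrier counted from the separated molecules, wherever nothing else is named. For this saddle point we write down a barrier that comes to 23.9 kcal/mol in electronic energy above the separated molecules at ωB97M-V/def2-TZVP//B3LYP-D3(BJ)/def2-SVP in the gas phase.

Now we walk through the kinds of energy. Zero-point energy is the vibrational energy that a molecule keeps even in its lowest vibrational state. With that term included, we have a barrier that comes to 25.0 kcal/mol in electronic energy with zero-point energy above the separated molecules at ωB97M-V/def2-TZVP//B3LYP-D3(BJ)/def2-SVP in the gas phase. The next entry on the board is a barrier that comes to 24.4 kcal/mol in enthalpy above the separated molecules at ωB97M-V/def2-TZVP//B3LYP-D3(BJ)/def2-SVP in the gas phase. Then we reach a barrier that comes to 39.0 kcal/mol in free energy (harmonic, 1 atm) above the separated molecules at ωB97M-V/def2-TZVP//B3LYP-D3(BJ)/def2-SVP in the gas phase. Now we give the low modes their own treatment, and we write a barrier that comes to 40.0 kcal/mol in free energy (low modes after Grimme, 1 atm) above the separated molecules at ωB97M-V/def2-TZVP//B3LYP-D3(BJ)/def2-SVP in the gas phase. Next we take the other standard state, which brings us to a barrier that comes to 37.1 kcal/mol in free energy (harmonic, 1 M) above the separated molecules at ωB97M-V/def2-TZVP//B3LYP-D3(BJ)/def2-SVP in the gas phase. With the low modes treated as before, the entry is a barrier that comes to 38.1 kcal/mol in free energy (low modes after Grimme, 1 M) above the separated molecules at ωB97M-V/def2-TZVP//B3LYP-D3(BJ)/def2-SVP in the gas phase.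

What about the starting point? The two partners also form a complex, and this minimum at the reactant end of the path is a zero of its own. From there the calculation has a barrier that comes to 30.8 kcal/mol in electronic energy above the complex of the two partners at ωB97M-V/def2-TZVP//B3LYP-D3(BJ)/def2-SVP in the gas phase. The same zero carries a barrier that comes to 32.6 kcal/mol in free energy (low modes after Grimme, 1 atm) above the complex of the two partners at ωB97M-V/def2-TZVP//B3LYP-D3(BJ)/def2-SVP in the gas phase.

Let us put a figure on the gap between the two zeros. Here, counted from the complex of the two partners the barrier in electronic energy at B3LYP-D3(BJ)/def2-SVP in the gas phase is 9.9 kcal/mol higher than counted from the separated molecules. One caution: in a basis of this size each partner borrows the other's basis functions once the two are close, which lowers the complex and the transition state by a few kcal/mol against the separated molecules (basis-set superposition).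

Where does the step lead? We note a reaction energy that comes to 20.1 kcal/mol in electronic energy between the minima at the two ends of the path at B3LYP-D3(BJ)/def2-SVP in the gas phase. We also note a reaction energy that comes to 11.4 kcal/mol in electronic energy between the minima at the two ends of the path at ωB97M-V/def2-TZVP//B3LYP-D3(BJ)/def2-SVP in the gas phase.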